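The step drawn as `C[C@:3]12C(CO)=[CH:8][C@H:9]([N:2]=[N:5]1)[N:6]=[N:7]2>>C[c:3]1c(CO)[cH:8][cH:9][n:2][n:5]1.[N:6]#[N:7]` has two bonds to break, C3-N7 and N6-C9, and none to make. The step drawn here, read from left to right, is a retro-Diels-Alder loss of dinitrogen from the bicyclic adduct of an azine and an alkyne. The reactant `C[C@:3]12[N:7]=[N:6][C@H:9]([CH:8]=C1CO)[N:2]=[N:5]2` has two bridgehead carbons, C3 and C9, joined by three bridges. One bridge runs through N7 and N6, another through N5 and N2, and a third through C8 and the unlabelled carbon that carries the hydroxymethyl group. C3 bears the methyl group, and C9 bears a hydrogen. When C3-N7 and N6-C9 are gone, N6 and N7 leave as `[N:6]#[N:7]`, and N7-N6, drawn double in the reactant, is triple in the departing molecule. What stays behind is `C[c:3]1[n:5][n:2][cH:9][cH:8]c1CO`. That ring has six atoms, two of them adjacent nitrogens, with the methyl and hydroxymethyl groups on neighbouring carbons. C3-N5, C9-N2 and C9-C8, all single in the reactant, gain double-bond character in the ring of the product.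

How high is the saddle point between these two ends? Does its height keep one value from one kind of energy to the next? And where does the step end?

Throughout, energies are given in electronic energy at ωB97M-V/def2-TZVP//B3LYP-D3(BJ)/def2-SVP in the gas phase and a barrier is counted from the reactant at its lowest located minimum, unless something else is named. The calculation finds a barrier that comes to 2.6 kcal/mol above the reactant at its lowest located minimum, in electronic energy at ωB97M-V/def2-TZVP//B3LYP-D3(BJ)/def2-SVP in the gas phase. The other kinds of energy now come one at a time. Zero-point energy comes in next, and the step then shows a barrier that comes to 1.7 kcal/mol above the reactant at its lowest located minimum, in electronic energy with zero-point energy at ωB97M-V/def2-TZVP//B3LYP-D3(BJ)/def2-SVP in the gas phase. Passing to enthalpy, the saddle point has a barrier that comes to 1.7 kcal/mol above the reactant at its lowest located minimum, in enthalpy at ωB97M-V/def2-TZVP//B3LYP-D3(BJ)/def2-SVP in the gas phase. Free energy comes next, in its harmonic form, and the step carries a barrier that comes to 1.5 kcal/mol above the reactant at its lowest located minimum, in free energy (harmonic, 1 atm) at ωB97M-V/def2-TZVP//B3LYP-D3(BJ)/def2-SVP in the gas phase. Read as a shift, at B3LYP-D3(BJ)/def2-SVP in the gas phase, free energy (harmonic, 1 atm) in place of electronic energy lowers the barrier, counted from the reactant at its lowest located minimum, by 1.1 kcal/mol.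

The treatment of low modes after Grimme gives each vibration an entropy lying between that of a harmonic oscillator and that of a free rotor, the softer the vibration the closer to the rotor, while zero-point energy and enthalpy stay harmonic. With that treatment, the step carries a barrier that comes to 1.5 kcal/mol above the reactant at its lowest located minimum, in free energy (low modes after Grimme, 1 atm) at ωB97M-V/def2-TZVP//B3LYP-D3(BJ)/def2-SVP in the gas phase.

The standard state is the last thing to vary. In the harmonic treatment, the other standard state gives a barrier that comes to 1.5 kcal/mol above the reactant at its lowest located minimum, in free energy (harmonic, 1 M) at ωB97M-V/def2-TZVP//B3LYP-D3(BJ)/def2-SVP in the gas phase. With the low modes treated as just described, it gives a barrier that comes to 1.5 kcal/mol above the reactant at its lowest located minimum, in free energy (low modes after Grimme, 1 M) at ωB97M-V/def2-TZVP//B3LYP-D3(BJ)/def2-SVP in the gas phase.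

The remaining question is where the step leads, and the two ends of the path answer it. The path ends with a -63.7 kcal/mol reaction energy between the minima at the two ends of the path, in electronic energy at ωB97M-V/def2-TZVP//B3LYP-D3(BJ)/def2-SVP in the gas phase. The path also shows a -62.7 kcal/mol reaction energy between the minima at the two ends of the path, in electronic energy at B3LYP-D3(BJ)/def2-SVP in the gas phase.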